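`C[C:5]1(C)[CH:8]=[C:3](c2cccc([N+](=O)[O-])c2)[CH:6]=[CH:2][S:1]1`

Look at the ring with me. Two methyl groups sit on C5, the saturated ring carbon bonded to S1, and a nitrophenyl group sits on C3, between C8 and C6. Here is the step as drawn: `C[C:5]1(C)[CH:8]=[C:3](c2cccc([N+](=O)[O-])c2)[CH:6]=[CH:2][S:1]1>>C[C:5](C)=[CH:8]/[C:3](c1cccc([N+](=O)[O-])c1)=[CH:6]\[CH:2]=[S:1]`.

The step drawn here, read from left to right, is a six-electron ring opening of a 2H-thiopyran, in which the bond from sulfur to the saturated ring carbon breaks, to an open-chain thiocarbonyl compound with a cis middle double bond.

What has to change? S1-C5 breaks. S1-C2, C5-C8 and C3-C6 each rise to a double bond, while C8-C3 and C6-C2 each drop to a single bond.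

How high should the climb be, and where should it end? The forecaster reasoned that the two methyl groups would weaken the breaking bond and make stretching it cheaper. It thought that the nitrophenyl group would lend some conjugation to the opening pi system. The forecaster argued that the new carbon-sulfur double bond would be a poor pi bond. It concluded that the open chain should lie clearly uphill of the ring. The forecaster reasoned that the barrier should lie somewhat above that of the corresponding oxygen ring because the sulfur system would gain less from its new pi bond.

Now let us turn to the calculation. The level is ωB97M-V/def2-TZVP//B3LYP-D3(BJ)/def2-SVP in the gas phase and the energies are given in electronic energy, unless something else is named; a barrier is counted from the reactant at its lowest located minimum.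

So how high is the saddle point? The calculation finds a barrier in electronic energy above the reactant at its lowest located minimum at ωB97M-V/def2-TZVP//B3LYP-D3(BJ)/def2-SVP in the gas phase that comes to 30.1 kcal/mol. The blind forecast of 28.0 kcal/mol for the barrier in electronic energy above the reactant at its lowest located minimum at ωB97M-V/def2-TZVP//B3LYP-D3(BJ)/def2-SVP in the gas phase was 2.1 kcal/mol too low.

Where else can you start the count? Start at the end of the path itself and you have a barrier in electronic energy above the minimum at the reactant end of the path at ωB97M-V/def2-TZVP//B3LYP-D3(BJ)/def2-SVP in the gas phase that comes to 30.1 kcal/mol.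

Now keep the geometries and change the method. With the saddle point and the minima on both sides kept as optimised at B3LYP-D3(BJ)/def2-SVP, the barrier in electronic energy above the reactant at its lowest located minimum in the gas phase comes to 21.7 kcal/mol at B3LYP-D3(BJ)/def2-SVP, 21.0 kcal/mol at B3LYP-D3(BJ)/6-31G(d), 27.6 kcal/mol at ωB97X-D/6-311+G(d,p) and 30.1 kcal/mol at ωB97M-V/def2-TZVP.

How far does each method sit from the one that made the geometries? Set against B3LYP-D3(BJ)/def2-SVP, ωB97X-D/6-311+G(d,p)//B3LYP-D3(BJ)/def2-SVP raises the barrier, counted from the reactant at its lowest located minimum, by 5.9 kcal/mol, both in electronic energy in the gas phase.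

Keep the same reference for the next comparison. Set against B3LYP-D3(BJ)/def2-SVP, B3LYP-D3(BJ)/6-31G(d)//B3LYP-D3(BJ)/def2-SVP moves the barrier, counted from the reactant at its lowest located minimum, by 0.7 kcal/mol, which counts as about the same, both in electronic energy in the gas phase.

Last come the continuum models, so what do they do to the barrier? Take the first solvent with both models. Going from the gas phase to a conductor-like polarizable continuum model of toluene at B3LYP-D3(BJ)/def2-SVP, in electronic energy, moves the barrier, counted from the reactant at its lowest located minimum, by 0.2 kcal/mol, which counts as about the same; going from the gas phase to the SMD (solvation model based on density) continuum model of toluene at B3LYP-D3(BJ)/def2-SVP, in electronic energy, moves the barrier, counted from the reactant at its lowest located minimum, by 0.3 kcal/mol, which counts as about the same.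

Then take the second solvent, again with both. Going from the gas phase to a conductor-like polarizable continuum model of acetonitrile at B3LYP-D3(BJ)/def2-SVP, in electronic energy, moves the barrier, counted from the reactant at its lowest located minimum, by 0.5 kcal/mol, which counts as about the same; going from the gas phase to the SMD (solvation model based on density) continuum model of acetonitrile at B3LYP-D3(BJ)/def2-SVP, in electronic energy, moves the barrier, counted from the reactant at its lowest located minimum, by 0.5 kcal/mol, which counts as about the same.

And where does the step lead? The step ends with a 23.4 kcal/mol reaction energy in electronic energy between the minima at the two ends of the path at ωB97M-V/def2-TZVP//B3LYP-D3(BJ)/def2-SVP in the gas phase. You then meet a 17.2 kcal/mol reaction energy in electronic energy between the minima at the two ends of the path at B3LYP-D3(BJ)/def2-SVP in the gas phase. You also meet a 21.7 kcal/mol reaction energy in electronic energy between the separate, relaxed molecules of the two sides at ωB97M-V/def2-TZVP//B3LYP-D3(BJ)/def2-SVP in the gas phase. The blind forecast of 12.0 kcal/mol for the reaction energy in electronic energy between the separate, relaxed molecules of the two sides at ωB97M-V/def2-TZVP//B3LYP-D3(BJ)/def2-SVP in the gas phase was 9.7 kcal/mol too low.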